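Question: how does oxygen pass from the peracid `C[C:4](=[O:1])[O:9][OH:7]` to the double bond of the amide `[CH2:6]=[C:8](C)C(=O)N(C)C`, how high is the barrier, and what does the transition state look like?

On seeing the structures, the forecaster pictured a single event in which O7 bridges both alkene carbons. In the forecaster's view no charged intermediate would appear on the way to the epoxide and the acid. The forecaster reasoned that the amide carbonyl draws density out of the double bond, and it reasoned that this works against an oxygen donor that seeks electrons. The barrier should therefore stand above that of a plain alkene. The forecaster thought that the methyl group on C8 gives some density back. It thought as well that a twist about the amide could soften the deactivation. The cost of bringing two molecules together was expected to come on top, and from these parts the forecaster guessed its free energy barrier. For the geometry, the forecaster pictured a peroxide bond that is stretched but still present. The proton was expected to be in flight between its two oxygens, with a lengthened bond to O7 that should still keep it closer to its origin than to its destination. The forecaster judged bond breaking to be far along and bond forming only partway, so it concluded that the saddle point would be central.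

Now the calculation, beginning with the names and the drawn changes. Partner A is `[CH2:6]=[C:8](C)C(=O)N(C)C`, which bears C6 and C8, and partner B is `C[C:4](=[O:1])[O:9][OH:7]`, which bears O1, H7, C4, O7 and O9. As drawn, C6-O7 forms and C8-O7 forms, which closes the three-membered ring of `CN(C)C(=O)[C@@:8]1(C)[CH2:6][O:7]1`. O7-O9 breaks, O7-H7 breaks, and H7-O1 forms, which leaves `CC(=O)O`.

The peroxide bond comes up as the opening question of geometry. The optimised path starts with O7-O9 measuring 1.43 Å at the reactant end of the path, and the saddle point has O7-O9 measuring 1.83 Å at the transition state. On this distance, the forecast of 1.85 Å for O7-O9 is 0.02 Å longer than the calculated value and counts as a hit.

Next is the proton. Its bond to the peroxide oxygen begins as O7-H7 measuring 0.99 Å at the reactant end of the path, and the saddle point shows O7-H7 measuring 1.01 Å at the transition state. The forecast of 1.15 Å for O7-H7 is 0.14 Å longer than the calculated value and counts as a hit. On the other side of the proton, H7-O1 at the transition state, 1.63 Å, is longer than O7-H7, 1.01 Å. For the two carbon-oxygen contacts, C6-O7 at the transition state, 1.98 Å, is shorter than C8-O7, 2.26 Å. The vibration that carries the system over the top has a single imaginary frequency of 416i cm-1; within it, C6-O7 makes up 41% of the stretching of the several forming and breaking bonds in the imaginary mode, and O7-H7 makes up 0% of the stretching of the several forming and breaking bonds in the imaginary mode.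

How high is the climb? For the energies, the level is ωB97M-V/def2-TZVP//B3LYP-D3(BJ)/def2-SVP in the gas phase and the energies are given in free energy (low modes after Grimme, 1 atm), unless something else is named; a barrier is counted from the separated molecules. The computed structures lead to a barrier in free energy (low modes after Grimme, 1 atm) above the separated molecules at ωB97M-V/def2-TZVP//B3LYP-D3(BJ)/def2-SVP in the gas phase that comes to 36.7 kcal/mol. As to that height, the blind forecast of 30.0 kcal/mol for the barrier in free energy (low modes after Grimme, 1 atm) above the separated molecules at ωB97M-V/def2-TZVP//B3LYP-D3(BJ)/def2-SVP in the gas phase lies 6.7 kcal/mol under the calculated value. Across the whole step the calculation finds a reaction energy of -48.8 kcal/mol in free energy (low modes after Grimme, 1 atm) between the separate, relaxed molecules of the two sides at ωB97M-V/def2-TZVP//B3LYP-D3(BJ)/def2-SVP in the gas phase.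

How far have the bonds come at the top? A word on the measures: bond orders are Wiberg bond orders in the IAO basis and charges are IAO charges, at B3LYP-D3(BJ)/def2-SVP. For the peroxide bond, O7-O9 has covered 47% of the way to its product bond order at the transition state. For the bond that holds the proton, O7-H7 has covered 9% of the way to its product bond order. Of the two bonds to carbon, C6-O7 has covered 38% of the way to its product bond order, and C8-O7 has covered 23% of the way to its product bond order. Over the full set, on average the several forming and breaking bonds stand at 26% of their change in bond order. Along the way electron density moves between the molecules: partner A has given up 0.33 e of charge at the transition state. Regarding the sequence, along the path O7-H7 lags behind O7-O9, and along the path H7-O1 and O7-H7 change together. Where the saddle point lies on the path is the remaining matter: the blind forecast that the transition state would be central does not hold: this is an early transition state.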